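`C=C[C:1]#[N+:2][O-:4].O=C1C=CC(=O)[CH:8]=[C:3]1Cl`

Two bonds have to form: C1-C3 and O4-C8. No bond breaks. C1 and O4 are the two ends of the three-atom chain C1, N2, O4 in `C=C[C:1]#[N+:2][O-:4]`, while C3 and C8 are the two carbons of the substituted double bond in the six-membered ring of the other partner. C3-C8 drops to a single bond, and C1-N2 goes from a triple bond as drawn to a double bond. C1, N2, O4, C8 and C3 close into a new five-membered ring, fused to the six-membered one at C3 and C8.

Now the one change. The chloro member uses `O=C1C=CC(=O)[C:3](Cl)=[CH:8]1`, and the methoxycarbonyl member uses `COC(=O)[C:3]1=[CH:8]C(=O)C=CC1=O`. The varied group sits directly on C3, an atom that gains a bond in this step, and its neighbour C8 carries a hydrogen. The chain partner is identical in both.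

That leaves a few practical questions. What does the swap do to the barrier? Does the bond at C3 respond, or O4-C8 on the other side of the ring? How evenly do the bonds change in each member? Where does each step end?

What follows is electronic energy at ωB97M-V/def2-TZVP on geometries from B3LYP-D3(BJ)/def2-SVP in the gas phase wherever nothing else is named, with each barrier counted from the separated molecules. Turning to the barrier, going from the chloro member to the methoxycarbonyl member lowers the barrier in electronic energy above the separated molecules at ωB97M-V/def2-TZVP//B3LYP-D3(BJ)/def2-SVP in the gas phase by 4.5 kcal/mol, from 11.7 kcal/mol to 7.2 kcal/mol.

Next come the two transition states, each with its reacting atoms in a ring of five atoms. The bond orders are of Wiberg's kind, in the IAO basis, at B3LYP-D3(BJ)/def2-SVP. On the position of each along the path, the transition state is early in both members. Start with C1-C3, the new bond at the carbon holding the group, then take O4-C8. How much of its change has each bond made in the two members? The two members are about the same in the mean share of their change in bond order that the two forming bonds have made, the share of its change in bond order that C1-C3 has made and the share of its change in bond order that O4-C8 has made, all at the transition state. And how evenly do the two new bonds move in each member? The synchronicity at the transition state of the methoxycarbonyl member, 0.98, is larger than that at the transition state of the chloro member, 0.92.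

Then the end of the step, with the new five-membered ring closed in both products. Here the reaction energy in electronic energy between the separate, relaxed molecules of the two sides at ωB97M-V/def2-TZVP//B3LYP-D3(BJ)/def2-SVP in the gas phase for the methoxycarbonyl member, -42.1 kcal/mol, is lower than that for the chloro member, -38.3 kcal/mol.

The same two transition states give a second pair of barriers, and the barrier in electronic energy above the separated molecules at B3LYP-D3(BJ)/def2-SVP in the gas phase for the chloro member, 7.1 kcal/mol, is higher than that for the methoxycarbonyl member, 2.4 kcal/mol.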